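`CC1(C)C[CH2:7][C:1]1=O.C[CH:9]=O`

The bonds to be made and broken here run between C1, H9, C7 and C9, the named atoms of `CC1(C)C[CH2:7][C:1]1=O.C[CH:9]=O>>CC(C)(C[CH2:7][C:9](C)=O)[CH:1]=O`. In this step, as in every member of its class, a carbon-carbon bond forms, a carbon-hydrogen bond forms, a carbon-carbon bond breaks and a carbon-hydrogen bond breaks; the members are steps that start from two molecules, all from a public data set and recomputed here. Of a structure only the changing bonds, and which of them have an atom in common, decide on membership; 10 non-hydrogen atoms is the largest member's size.

One molecule is a cyclobutanone, a ring of four carbon atoms. Its carbonyl carbon C1 carries the oxygen and is bonded on one side to the methylene carbon C7 and on the other to a quaternary ring carbon bearing two methyl groups. A further, unlabelled methylene carbon links C7 to that quaternary carbon. The other molecule is acetaldehyde, whose carbonyl carbon C9 bears its oxygen, a methyl group and the hydrogen H9. The ring bond C7-C1 breaks, which opens the four-membered ring. C7-C9 forms, joining that methylene carbon to the carbonyl carbon of acetaldehyde. C9-H9 breaks and C1-H9 forms, which moves H9 from C9 to C1. The four changing bonds link their atoms in the closed sequence C1, H9, C9, C7, and at the saddle point these reacting atoms form a ring of four atoms. The product is an open chain with an aldehyde group at one end and a ketone group towards the other: C1 now bears the former H9 and its oxygen on the quaternary carbon, and C9 bears its oxygen and methyl group and is bonded to C7.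

On geometries from B3LYP-D3(BJ)/def2-SVP throughout: electronic energies in the gas phase, with barriers from the separated molecules. This step's barrier is 60.7 kcal/mol at B3LYP-D3(BJ)/def2-SVP and 67.8 kcal/mol at ωB97M-V/def2-TZVP: it moves by +7.1 kcal/mol. The class's own record, 86 steps computed alike: a median move of +5.7 kcal/mol, eight of ten from +4.0 kcal/mol to +8.3 kcal/mol: this step lies inside that span. For a next step of this class computed alike: add the class's median to the barrier at B3LYP-D3(BJ)/def2-SVP and allow for 2.6 kcal/mol: in eight of ten or more of these steps the sum lay that near the barrier at ωB97M-V/def2-TZVP. Taken as it is, this step's barrier at B3LYP-D3(BJ)/def2-SVP misses the one at ωB97M-V/def2-TZVP by 7.1 kcal/mol; once the median is added the distance is 1.4 kcal/mol (the sum: 66.4 kcal/mol): within the allowance. This step is itself among the 86 steps counted.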